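`CC(C)(C)[C+]([CH:4]=[CH2:6])[CH:5]=[CH2:9]>>CC(C)(C)C1=[CH:5][CH2:9][CH2:6][CH+:4]1` and `c1cc([C+]([CH:4]=[CH2:6])[CH:5]=[CH2:9])co1>>c1cc(C2=[CH:5][CH2:9][CH2:6][CH+:4]2)co1`.

Each of the two reactions drawn here, read from left to right, is a 4 pi electrocyclic ring closure of a pentadienyl cation.

One group changes between the two starting cations: the tert-butyl member carries a tert-butyl group where the 3-furyl member carries a 3-furyl group, a furan ring joined through a ring carbon that is not bonded to the oxygen. The rest of the two drawings is the same. Each cation has its positive charge drawn on a central carbon with a vinyl arm on either side: C4 is double-bonded to the methylene end C6, and C5 is double-bonded to the methylene end C9. In both reactions the two methylene ends join: C6-C9 forms and closes a ring. C6-C4 drops to a single bond, and C5-C9 drops to a single bond. No bond breaks. The changed group sits on the central carbon, which is bonded directly to C4 and C5; C6 and C9 each stand one atom away from it. Each product is a cyclopentenyl cation, a ring of five carbons. Its positive charge is drawn on C4, a double bond runs from the group-bearing carbon to C5, and C6 and C9 are ring methylenes. The group stays on its carbon, between C4 and C5.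

Which barrier is the lower is said only for gaps over 1.0 kcal/mol; the energies in both media rest on the geometries optimised in the gas phase; the two barriers have the same kind of zero: the reactant at its lowest located minimum; every barrier below is an electronic energy at B3LYP-D3(BJ)/def2-SVP.

For the tert-butyl member the barrier in the gas phase is 7.8 kcal/mol, for the 3-furyl member it is 16.1 kcal/mol, a gap of 8.3 kcal/mol with the tert-butyl member as the lower.

In a conductor-like polarizable continuum model of toluene one finds a barrier of 6.6 kcal/mol for the tert-butyl member and of 14.2 kcal/mol for the 3-furyl member; the gap is 7.6 kcal/mol, and the lower barrier is the tert-butyl member's.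

The tert-butyl member's barrier moves by -1.2 kcal/mol from the gas phase to the conductor-like model of toluene, the 3-furyl member's by -1.9 kcal/mol; with its sign, as the 3-furyl member's barrier less the tert-butyl member's, the gap reads +8.3 kcal/mol and then +7.6 kcal/mol: a move of 0.7 kcal/mol.

Taking the counted pairs of the class together, 44 pairs of 31 reactions, a barrier's move has a median size of 1.4 kcal/mol, a gap's move one of 0.7 kcal/mol, and eight of ten gaps move by no more than 1.1 kcal/mol; the order that is called in the gas phase, in 39 pairs, stands in the conductor-like model of toluene in 37, is turned round in none and is too close to call in 2; this pair is one of those counted.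

Turning to a further pair of the class, the gap in the conductor-like model of toluene is usually found within 1.1 kcal/mol of the gap in the gas phase; a single barrier is another matter: its median move, 1.4 kcal/mol, is at least twice the gap's, 0.7 kcal/mol; the 1.1 kcal/mol comes from the spread of the gaps' moves and says nothing of the error of the continuum model.

Here the gap moves by 0.7 kcal/mol, which is within the allowance of 1.1 kcal/mol; and the order stands: the lower barrier is the tert-butyl member's in the gas phase and in the conductor-like model of toluene.

How often such an estimate holds was counted on some computed cases of the class; for further cases it may hold less often.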